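A: The bonds to make and break, in this step: `O=C1Nc2ccccc2-c2ccnc3c[c:2]c(OC[CH:3]=[CH2:9])c1c23>>O=C1Nc2ccccc2-c2ccnc3c[c:2]4c(c1c23)OC[CH:3][CH2:9]4`.

B: Read them off.

A: C9-C2 forms, and no bond breaks as drawn. C9-C3 becomes a single bond. This is a six-membered ring closure by an aryl radical onto an allyl group.

B: What sits on the reacting atoms?

A: C2 is the ring carbon that carries the unpaired electron, and its neighbour in the ring bears the ether oxygen. C9 is the terminal methylene of the allyl group. C3 is bonded to C9 and to the methylene on that oxygen. In the product, the unpaired electron stands on C3.

B: How long are C9-C2 and C9-C3 in the transition state?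

A: The saddle point shows C9-C2 at 2.31 Å at the saddle and C9-C3 measuring 1.34 Å at the saddle point.

B: And C9-C3 on the left of the drawing?

A: There the calculation gives C9-C3 at 1.32 Å at the start of the path.

B: And both bonds on the right?

A: The optimised structure has a C9-C2 distance of 1.51 Å at the end of the path and C9-C3 measuring 1.49 Å at the path's end.

B: Now the energies. How high is the step?

A: For these, the zero is the minimum on the reactant side, in gas-phase electronic energy. Coordinates and energies come from a neural network potential named OrbMol v2. The step has a 9.3 kcal/mol barrier. The path was followed from one initial conformer.

B: Where does it finish?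

A: It has a reaction energy that comes to -35.3 kcal/mol between the minima at either end. The potential was trained to match ωB97M-V with def2-TZVPD.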